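`FC(F)[C:5]#[N+:9][S-:7].c1coc([C:4]2=[CH:6]CCC2)n1`

Read as drawn, both reactions join the same cyclopentene, `[CH:6]1=[C:4](c2ncco2)CCC1`, to a nitrile sulfide. The oxazolyl ring sits on the alkene carbon C4, and its partner C6 bears a hydrogen. The carbon end of the reagent, C5, bonds to C6, and the sulfur end, S7, bonds to C4. Two bonds form, C5-C6 and S7-C4. The product of the difluoromethyl member, `FC(F)[C:5]1=[N:9][S:7][C@:4]2(c3ncco3)CCC[C@H:6]12`, holds a new five-membered ring fused to the cyclopentane. The one change stands on C5: the difluoromethyl member starts from `FC(F)C#[N+][S-]` and carries a difluoromethyl group there, while the hydrogen member starts from `C#[N+][S-]` and carries a hydrogen. The varied group sits directly on an atom that gains a bond.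

From the structures one would expect the difluoromethyl group to pull down both frontier orbitals of the dipole. The forecaster reasoned that the alkene would be moderately nucleophilic and would donate into the empty orbital of the dipole. Lowering that orbital should tighten the interaction in the transition state and reduce the barrier. The parent hydrogen-bearing dipole was thought to be intrinsically very reactive, and the forecaster expected part of that advantage to be lost on substitution. That loss should partly cancel the electronic benefit. The forecaster concluded that the difluoromethyl member would have the lower barrier, and it judged that the margin would be a balance of these two effects.

What follows is electronic energy at ωB97M-V/def2-TZVP on geometries from B3LYP-D3(BJ)/def2-SVP in the gas phase wherever nothing else is named, with each barrier counted from the separated molecules. On the direction of the effect, the blind forecast that the difluoromethyl member would have the lower barrier holds: the barrier in electronic energy above the separated molecules at ωB97M-V/def2-TZVP//B3LYP-D3(BJ)/def2-SVP in the gas phase for the hydrogen member, 8.4 kcal/mol, is higher than that for the difluoromethyl member, 4.3 kcal/mol. The blind forecast of 1.5 kcal/mol for the gap by which the difluoromethyl member would lie below the other, both barriers taken in electronic energy above the separated molecules at ωB97M-V/def2-TZVP//B3LYP-D3(BJ)/def2-SVP in the gas phase, came out 2.6 kcal/mol too small. Read from one member to the other, the barrier in electronic energy above the separated molecules at ωB97M-V/def2-TZVP//B3LYP-D3(BJ)/def2-SVP in the gas phase of the difluoromethyl member lies 4.1 kcal/mol below that of the hydrogen member.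

Turning to the transition states, bond orders are Wiberg bond orders in the IAO basis and charges are IAO charges, at B3LYP-D3(BJ)/def2-SVP. The varied group stands on C5, and the next bond to ask about is C5-C6, then S7-C4. The two members are about the same in the share of its change in bond order that C5-C6 has made, the share of its change in bond order that S7-C4 has made, the charge on C6 and the charge on C4, all at the transition state. The transition state is early in both members. The two ends of the reagent remain to be compared. On the carbon that carries the varied group, the charge on C5 at the transition state of the hydrogen member, -0.05 e, is more negative than that at the transition state of the difluoromethyl member, 0.05 e. At the sulfur end, the charge on S7 at the transition state of the difluoromethyl member, 0.02 e, is more positive than that at the transition state of the hydrogen member, -0.01 e.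

At the end of the step, the reaction energy in electronic energy between the separate, relaxed molecules of the two sides at ωB97M-V/def2-TZVP//B3LYP-D3(BJ)/def2-SVP in the gas phase for the difluoromethyl member, -59.3 kcal/mol, is lower than that for the hydrogen member, -51.4 kcal/mol. Finally, the barrier in electronic energy above the separated molecules at B3LYP-D3(BJ)/def2-SVP in the gas phase for the hydrogen member, 2.3 kcal/mol, is higher than that for the difluoromethyl member, -2.9 kcal/mol.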